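A: The forecaster could see the structures and the bonds that change, and it could see no number of the calculation. The drawn step is `[c:5]1([Cl:1])c(cncc1)-c1csc(-c2c(sc(c2)/C(N)=N/[H])SC)n1.c1ccn[n-:4]1>>[n:4]1(cccn1)-[c:5]1c(cncc1)-c1nc(-c2cc(sc2SC)/C(=N/[H])N)sc1.[Cl-:1]`.

B: What class of step is that?

A: The step is an attack of an anion on an aromatic carbon that carries a halogen.

B: What do the structures themselves show?

A: The substrate has a six-membered ring with one ring nitrogen. That ring bears Cl1 on C5. The pyrazolide is a five-membered ring with two adjacent nitrogens. Its formal negative charge stands on N4. C5-N4 forms and C5-Cl1 breaks, and chloride is the second product.

B: What did the forecaster reason from that?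

A: The forecaster reasoned that the ring nitrogen could take up the negative charge, so it expected that carbon to be open to attack. It thought chloride a reasonable leaving group, and it expected a single transition state with both groups partly bonded to C5.

B: And the two distances?

A: The forecaster judged the delocalised pyrazolide a moderate nucleophile. It expected a clear stretch of C5-Cl1 at the saddle, and it expected C5-N4 to stay well above its final length in the product.

B: And the height of the barrier?

A: The forecaster assumed that the partners would attract each other strongly at the bottom of the climb. It expected some of that attraction to be given up at the transition state. The forecaster concluded that the bare anion would gain in the gas phase and that the lost attraction would offset part of this gain.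

B: What comes out of the calculation?

A: Behind both energies and geometries stands a neural network potential named OrbMol v2. The measure is gas-phase electronic energy, from the complex of both partners. The computation gives a barrier of 12.2 kcal/mol. The blind forecast of 17.0 kcal/mol for the barrier came out 4.8 kcal/mol too high. A single arrangement and conformer of the partners was followed, and a lower one may exist.

B: And the energy of the whole step?

A: For that there is a reaction energy of -33.6 kcal/mol, from the first minimum to the last, the products lying together as one complex.

B: How do the two bonds look, starting with C5-Cl1?

A: GFN2-xTB gave the Wiberg bond orders and the charges. The reactant has a C5-Cl1 length of 1.72 Å at the reactant end of the path. The optimised saddle point shows a bond order of 0.91 for C5-Cl1 at the saddle and a C5-Cl1 distance of 1.78 Å in the transition structure. The guess of 2.00 Å for C5-Cl1 lay 0.22 Å too long.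

B: And C5-N4?

A: The product has C5-N4 at 1.42 Å at the path's product end. The computed saddle point has a bond order of 0.39 for C5-N4 at the saddle and a C5-N4 distance of 2.00 Å in the transition state. The forecast of 1.88 Å for C5-N4 lay 0.12 Å too short. The potential stands in for ωB97M-V with def2-TZVPD. To agree with DFT on similar steps, the energy of the saddle point was lowered by three tenths of a kcal/mol.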